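Take the step on the board: `c1cc([C@@H:8]([F:7])[CH2:1][SiH3:2])ccn1>>[F:7][SiH3:2].c1cc([CH:8]=[CH2:1])ccn1`. The forecaster's first thought was that the fluorine on C8 would migrate to the silicon on C1, and that the carbon-silicon bond would let go meanwhile.

The step drawn here, read from left to right, is a four-centre beta-elimination of a 2-substituted ethylsilane.

You can read the rest off the drawing. C8 carries the fluorine and the pyridine ring, and C1 carries the silyl group. Si2-F7 forms, Si2-C1 breaks, C8-F7 breaks, and C1-C8 rises to a double bond.

So what would set the height of the barrier? The forecaster reasoned that silicon would have a strong appetite for fluorine and a weaker hold on carbon. It expected the new double bond to gain from conjugation with the pyridine ring. It thought that C8 would take on some positive character as the carbon-fluorine bond stretched. The pyridine ring should spread that charge out, and the silyl group should help through the carbon-silicon bond. Both effects should ease the climb. It pictured the ring of reacting atoms as costly, and it thought that silicon would have to become five-coordinate-like during the fluorine transfer. That cost should hold the barrier up. The forecaster concluded that these effects would balance at one figure for the barrier.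

And where on the path should the saddle point lie? The forecaster reasoned that so exothermic a step should keep it from lying late. It argued that the ring through C8, F7, Si2 and C1 would force every bond to be partly made and partly broken at once, so the transition state should be central.

What about the two bonds that break? The forecaster expected a clear stretch in each, and it expected the stretch of C8-F7 to exceed that of Si2-C1.

Now you can put all of that beside the calculation.

The level is ωB97M-V/def2-TZVP//B3LYP-D3(BJ)/def2-SVP in the gas phase and the energies are given in free energy (low modes after Grimme, 1 M), unless something else is named; a barrier is counted from the reactant at its lowest located minimum.

Where does the step end up? The two sides stand apart by a reaction energy of -26.8 kcal/mol in free energy (low modes after Grimme, 1 M) between the separate, relaxed molecules of the two sides at ωB97M-V/def2-TZVP//B3LYP-D3(BJ)/def2-SVP in the gas phase.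

And how high is the climb? The calculation arrives at a barrier in free energy (low modes after Grimme, 1 M) above the reactant at its lowest located minimum at ωB97M-V/def2-TZVP//B3LYP-D3(BJ)/def2-SVP in the gas phase that comes to 30.2 kcal/mol. The blind forecast of 28.0 kcal/mol for the barrier in free energy (low modes after Grimme, 1 M) above the reactant at its lowest located minimum at ωB97M-V/def2-TZVP//B3LYP-D3(BJ)/def2-SVP in the gas phase lies 2.2 kcal/mol under the calculated value.

What does the path look like on the way? The path has a single stage, and its saddle point has a single imaginary frequency of 474i cm-1.

Next, the carbon-fluorine bond. The optimised structures show C8-F7 at 1.39 Å at the reactant end of the path and C8-F7 at 1.92 Å at the transition state. The forecast of 1.90 Å for C8-F7 is 0.02 Å shorter than the calculated value and counts as a hit.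

Turn now to the bond between silicon and carbon, where the path shows Si2-C1 at 1.91 Å at the reactant end of the path and Si2-C1 at 2.08 Å at the transition state. The forecast of 2.20 Å for Si2-C1 is 0.12 Å longer than the calculated value and counts as a hit.

The new bond to fluorine stands at Si2-F7 at 1.88 Å, and the path ends with Si2-F7 at 1.64 Å at the product end of the path.

Lengths are one way to read a saddle point, and the electrons give you another.

The bond orders are of Wiberg's kind, in the IAO basis and the charges are IAO charges, at B3LYP-D3(BJ)/def2-SVP.

What do you see at the reacting atoms? Fluorine carries -0.33 e on F7 at the reactant end of the path and -0.51 e on F7 at the transition state. Silicon carries 0.62 e on Si2 at the reactant end of the path and 0.79 e on Si2 at the transition state.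

Look at the bonds next. The bond order of Si2-C1 at the transition state, 0.57, is larger than that of C8-F7, 0.30. The same structure has an Si2-F7 bond order of 0.35 at the transition state and a C1-C8 bond order of 1.30.

Which motion makes up the imaginary mode? Of the stretching of the three forming and breaking bonds in the imaginary mode, C8-F7 makes up 61%, and of the stretching of the three forming and breaking bonds in the imaginary mode, Si2-F7 makes up 21%. Of the stretching of the three forming and breaking bonds in the imaginary mode, Si2-C1 makes up 18%.

How far has each bond come? C8-F7 has made 65% of its change in bond order at the transition state, and Si2-C1 has made 38% of its change in bond order. At the transition state, C8-F7 is further along than Si2-C1. Si2-F7 has made 50% of its change in bond order at the transition state.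

Now take all three at once. On average the three forming and breaking bonds stand at 51% of their change in bond order. The blind forecast that the transition state would be central holds: the saddle point is central.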